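In the reaction `C[C@@:8]12C(C3CC3)=[CH:7][C@@H:9]([N:1]=[N:4]1)[N:3]=[N:10]2>>C[c:8]1c(C2CC2)[cH:7][cH:9][n:1][n:4]1.[N:3]#[N:10]`, a methyl group sits on bridgehead C8 and a cyclopropyl group on the alkene carbon next to C8, while bridgehead C9 carries one hydrogen and has the alkene carbon C7 as its neighbour. As drawn, from left to right, this step is a retro-Diels-Alder loss of dinitrogen from the bicyclic adduct of an azine and an alkyne. The reactant `C[C@:8]12[N:4]=[N:1][C@H:9]([CH:7]=C1C1CC1)[N:3]=[N:10]2` is a bicycle with three two-atom bridges between its two bridgehead carbons: two nitrogen-nitrogen double bonds and one carbon-carbon double bond. Both bridgehead carbons are stereocentres as drawn. The bridge made of N3 and N10 is the one that leaves: C8-N10 breaks and N3-C9 breaks, in the same step. Each of C8 and C9 ends with one nitrogen neighbour in place of two. No bond appears between atoms that were unconnected in the reactant. N3 and N10 depart as dinitrogen `[N:3]#[N:10]`, in which N10-N3 rises to a triple bond. The other product, `C[c:8]1[n:4][n:1][cH:9][cH:7]c1C1CC1`, is a pyridazine: a six-membered ring with two adjacent nitrogen atoms, and it has no stereocentre. In that ring, C8-N4, C9-N1 and C9-C7 gain double-bond character, while N1-N4, drawn double in the reactant, gives up part of its double-bond character. Throughout this class one molecule becomes two; both reaction energies are differences between the separate, relaxed molecules of the two sides, product side less reactant side; a single level serves throughout, B3LYP-D3(BJ)/def2-SVP in the gas phase, for geometries and harmonic frequencies too; each species counts as an ideal gas at 1 atm, 298.15 K. This step's reaction energy is -59.1 kcal/mol in electronic energy and -72.5 kcal/mol in free energy: a correction of -13.4 kcal/mol. One molecule ends as two, so vibration has turned into free motion: the entropy term alone comes to -12.5 kcal/mol; the remaining -0.9 kcal/mol of the correction comes from zero-point energy and thermal enthalpy. Over all 8,144 computed steps in which one molecule becomes two, whatever their class, none larger than 24 non-hydrogen atoms, the corrections centre on a median of -15.1 kcal/mol, with four in five between -17.1 kcal/mol and -13.3 kcal/mol; for a step whose class is not counted, that gives: electronic reaction energy less 15.1 kcal/mol, margin 2.0 kcal/mol. The margin is too narrow for some kinds of splitting, though, which take off about 18 kcal/mol. Among 44 counted steps of this class the median correction is -13.4 kcal/mol; -14.2 kcal/mol to -13.1 kcal/mol holds four in five; this step's own correction lies inside that range. The class's rule gives a further step's reaction energy in free energy as its electronic reaction energy less 13.4 kcal/mol, give or take 0.8 kcal/mol, that range's farthest reach from its median; both margins are on the correction between the two kinds of energy, neither on the level's own error. The coarser rule, worked on this step, gives -74.2 kcal/mol where the calculation has -72.5 kcal/mol: 1.7 kcal/mol apart, inside the coarser rule's margin of 2.0 kcal/mol. With the class's median, -59.1 kcal/mol less 13.4 kcal/mol, the estimate for this step, -72.5 kcal/mol, meets the computed value to the tenth; on this step the class's rule is the closer of the two.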